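A: On seeing `CO[C:7](=[CH2:4])[O:5][CH2:3][C:9](C(=O)C(F)(F)F)=[CH2:6]>>CO[C:7]([CH2:4][CH2:6][C:9](C(=O)C(F)(F)F)=[CH2:3])=[O:5]`, the forecaster thought that C4, C7, O5, C3, C9 and C6 would form one ring at the transition state.

B: What does the drawing itself say?

A: The step drawn here, read from left to right, is a Claisen-type [3,3]-sigmatropic rearrangement of an allyl vinyl or allyl aryl ether, sulfide or amine.

B: Which bonds change, and what hangs on the ring?

A: C4-C6 forms and O5-C3 breaks. C7-O5 and C3-C9 each rise to a double bond, and C4-C7 and C9-C6 each drop to a single bond. C7 carries the methoxy group and C9 carries the trifluoroacetyl group. C3, C4 and C6 are methylene ends.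

B: What did the forecaster make of the ring?

A: The forecaster reasoned that a boat ring would give up the orbital alignment of a chair and cost extra energy.

B: And the methoxy group?

A: It thought that this group would donate into the emerging carbonyl and help O5 leave. It expected O5-C3 to be well stretched and C4-C6 to be still long at the saddle point.

B: What about the trifluoroacetyl group on C9?

A: The forecaster reasoned that this group would accept some density at C9 and help the step.

B: Where did all that leave the barrier and the balance of the bonds?

A: The forecaster judged that the methoxy group should bring the barrier somewhat below that of an unsubstituted allyl vinyl ether, with the boat still adding its cost. The forecaster concluded that bond breaking and bond making would be roughly balanced in a central transition state.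

B: Now the calculation. What separates the two ends of the step?

A: What follows is free energy (low modes after Grimme, 1 atm) at ωB97X-D/def2-SVP on geometries from B3LYP-D3(BJ)/def2-SVP in the gas phase wherever nothing else is named, with each barrier counted from the reactant at its lowest located minimum. Between the two sides stands a reaction energy in free energy (low modes after Grimme, 1 atm) between the separate, relaxed molecules of the two sides at ωB97X-D/def2-SVP//B3LYP-D3(BJ)/def2-SVP in the gas phase that comes to -38.8 kcal/mol.

B: How high is the climb?

A: Keeping the structures of the saddle point and of the minima on both sides as B3LYP-D3(BJ)/def2-SVP gave them, the barrier in free energy (low modes after Grimme, 1 atm) above the reactant at its lowest located minimum in the gas phase is 14.5 kcal/mol at B3LYP-D3(BJ)/def2-SVP, 15.6 kcal/mol at B3LYP-D3(BJ)/def2-TZVP, 15.3 kcal/mol at PBE0-D3(BJ)/def2-TZVP, 18.8 kcal/mol at ωB97X-D/6-311+G(d,p) and 18.7 kcal/mol at ωB97X-D/def2-SVP. The blind forecast of 28.0 kcal/mol for the barrier in free energy (low modes after Grimme, 1 atm) above the reactant at its lowest located minimum at ωB97X-D/def2-SVP//B3LYP-D3(BJ)/def2-SVP in the gas phase came out 9.3 kcal/mol too high.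

B: What happens to the bond that forms?

A: The path ends with a C4-C6 distance of 1.54 Å at the product end of the path, and the saddle point shows a C4-C6 distance of 2.20 Å at the transition state. The forecast of 2.30 Å for C4-C6 came out 0.10 Å too long, which counts as a hit.

B: And the bond that breaks?

A: The path starts from an O5-C3 distance of 1.41 Å at the reactant end of the path, and the saddle point has an O5-C3 distance of 1.57 Å at the transition state. The forecast of 1.95 Å for O5-C3 came out 0.38 Å too long.

B: How do the bonds look by their orders?

A: Charges are IAO charges and bond orders are Wiberg bond orders in the IAO basis, at B3LYP-D3(BJ)/def2-SVP. The saddle point carries a C4-C6 bond order of 0.40 at the transition state and an O5-C3 bond order of 0.74. Around the ring stand a C7-O5 bond order of 1.22 and a C3-C9 bond order of 1.11. Beside them stand a C4-C7 bond order of 1.39 and a C9-C6 bond order of 1.42.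

B: What do the two carbons that join carry?

A: The calculation has a charge of -0.47 e on C4 at the reactant end of the path beside a charge of -0.38 e on C4 at the transition state. Its partner has a charge of -0.25 e on C6 at the reactant end of the path beside a charge of -0.19 e on C6 at the transition state.

B: How far has each of the two main bonds come?

A: C4-C6 stands at 40% of its change in bond order, and O5-C3 stands at 23% of its change in bond order. The two forming and breaking bonds have made 31% of their change in bond order on average, with a synchronicity of 0.73 at the transition state. At the transition state, C4-C6 is further along than O5-C3.

B: What kind of path and saddle point does that make?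

A: The path runs in one stage. The blind forecast that the transition state would be central does not hold: the saddle point is early.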